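`C[C:1](C)([C:3]#[CH:7])[O:8][S@:6](=O)C(F)F`

C7-S6 has to form and C1-O8 has to break in `C[C:1](C)([C:3]#[CH:7])[O:8][S@:6](=O)C(F)F>>C[C:1](C)=[C:3]=[CH:7][S:6](=O)(C(F)F)=[O:8]`. The step drawn here, read from left to right, is a [2,3] rearrangement of a propargyl sulfinate to an allenyl sulfone.

I read the left side. C1 carries two methyl groups and is joined to C3. C3 and C7 share the triple bond, and C7 carries a hydrogen. O8 bridges C1 and S6. S6 also carries an oxo oxygen and the difluoromethyl group.

Now the right side. C1, C3 and C7 form the allene. C3 ends with double bonds to C1 and C7. C1 ends with no oxygen on it. S6 is bonded to C7 and carries two oxo oxygens, and one of them is O8. My plain reading: O8 leaves C1 and stays on S6. C7 gains S6 and keeps its hydrogen.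

I note what else the drawing demands. C3-C1 rises to a double bond. O8-S6 rises to a double bond. C7-C3 drops to a double bond. The two methyl groups and the difluoromethyl group stay where they are on C1 and S6. The reacting atoms C1, C3, C7, S6 and O8 form a ring of five atoms at the transition state.

I fix my conventions now, ahead of any number. Energies are given in electronic energy at B3LYP-D3(BJ)/def2-SVP in the gas phase and a barrier is counted from the minimum at the reactant end of the path, unless something else is named. The bond orders are of Wiberg's kind, in the IAO basis.

I follow the path now. I watch C7-S6 and C1-O8. 2% of the way along the stretch of the path in which the bonds change, the electronic energy at B3LYP-D3(BJ)/def2-SVP in the gas phase lies 16.1 kcal/mol above the minimum at the reactant end of the path; C7-S6 measures 2.70 Å (bond order 0.04), C1-O8 measures 1.53 Å (0.83).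

Where does the transition state lie? The transition state is reached at 40% of the stretch of the path in which the bonds change. The calculation gives a 29.3 kcal/mol barrier in electronic energy above the minimum at the reactant end of the path at B3LYP-D3(BJ)/def2-SVP in the gas phase. Beside it stands a 30.5 kcal/mol barrier in electronic energy above the minimum at the reactant end of the path at ωB97M-V/def2-TZVP//B3LYP-D3(BJ)/def2-SVP in the gas phase.

Which of the two bonds has come further at that saddle point? At the transition state, C1-O8 is further along than C7-S6.

Do the two bonds change together or one after the other? Along the path C7-S6 lags behind C1-O8.

I go on along the path. I check C7-S6 and C1-O8 again. 50% of the way along the stretch of the path in which the bonds change, the electronic energy at B3LYP-D3(BJ)/def2-SVP in the gas phase lies 28.3 kcal/mol above the minimum at the reactant end of the path; C7-S6 measures 2.35 Å (bond order 0.32), C1-O8 measures 2.13 Å (0.23).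

The path goes on beyond the point at 50% of that stretch: the energy there is still 30.0 kcal/mol above the minimum at the product end of the path. For the whole step the calculation finds a -1.7 kcal/mol reaction energy in electronic energy between the minima at the two ends of the path at B3LYP-D3(BJ)/def2-SVP in the gas phase. Oxidised sulfur needs a larger basis than def2-SVP. This step's reaction energy is better taken from ωB97M-V/def2-TZVP, which on the same geometries gives -12.3 kcal/mol.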